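Let us start with the two partners as drawn. In `CC/[CH:7]=[N+:8](/C)[O-:6]` the carbon C7 carries an ethyl group and a hydrogen, and its neighbour N8 carries a methyl group and O6. In `COC(=O)O[CH:3]=[CH2:1]` the carbon C3 carries the methoxycarbonyloxy group, and C1 is a methylene end. On the board the whole step reads `CC/[CH:7]=[N+:8](/C)[O-:6].COC(=O)O[CH:3]=[CH2:1]>>CC[C@@H:7]1[N:8](C)[O:6][C@H:3](OC(=O)OC)[CH2:1]1`. As drawn, from left to right, this step is a 1,3-dipolar cycloaddition of a nitrone to an alkene. On the product side C7-C1 is a new bond and O6-C3 is a new bond, so a ring closes through N8.

The saddle point we have is exo, and at it the reacting atoms form a ring of five atoms. It and the minima on both sides were optimised at B3LYP-D3(BJ)/def2-SVP in the gas phase, and every other level here is a single point on those geometries. So we have two questions for the board. How high is the barrier, and how far does the number differ from level to level? What follows is electronic energy at B3LYP-D3(BJ)/def2-SVP in the gas phase, with each barrier counted from the separated molecules, wherever nothing else is named. For the geometry's own level the calculation has a barrier that comes to 6.5 kcal/mol in electronic energy above the separated molecules at B3LYP-D3(BJ)/def2-SVP in the gas phase. Beside it stands a reaction energy that comes to -34.6 kcal/mol in electronic energy between the separate, relaxed molecules of the two sides at B3LYP-D3(BJ)/def2-SVP in the gas phase.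

Now the single points, one functional after another, and within each one basis set after another. We take B3LYP/def2-SVP next. On those geometries we read a barrier that comes to 14.5 kcal/mol in electronic energy above the separated molecules at B3LYP/def2-SVP//B3LYP-D3(BJ)/def2-SVP in the gas phase. With it comes a reaction energy that comes to -27.9 kcal/mol in electronic energy between the separate, relaxed molecules of the two sides at B3LYP/def2-SVP//B3LYP-D3(BJ)/def2-SVP in the gas phase. And what does the dispersion term do at the geometry's own level? At B3LYP-D3(BJ)/def2-SVP, in electronic energy, the D3(BJ) dispersion term lowers the barrier, counted from the separated molecules, by 8.0 kcal/mol.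

What do we read once the basis set is B3LYP/6-31G(d)? Here we find a barrier that comes to 14.4 kcal/mol in electronic energy above the separated molecules at B3LYP/6-31G(d)//B3LYP-D3(BJ)/def2-SVP in the gas phase. Next to it we write a reaction energy that comes to -29.6 kcal/mol in electronic energy between the separate, relaxed molecules of the two sides at B3LYP/6-31G(d)//B3LYP-D3(BJ)/def2-SVP in the gas phase. With B3LYP-D3(BJ)/def2-SVP as the reference, B3LYP/6-31G(d)//B3LYP-D3(BJ)/def2-SVP gives a barrier, counted from the separated molecules, that is 7.9 kcal/mol higher, in electronic energy in the gas phase.

We move on to the next functional and begin with M06-2X/6-31G(d). The board now gets a barrier that comes to 8.1 kcal/mol in electronic energy above the separated molecules at M06-2X/6-31G(d)//B3LYP-D3(BJ)/def2-SVP in the gas phase. Under it goes a reaction energy that comes to -44.1 kcal/mol in electronic energy between the separate, relaxed molecules of the two sides at M06-2X/6-31G(d)//B3LYP-D3(BJ)/def2-SVP in the gas phase. With B3LYP-D3(BJ)/def2-SVP as the reference, M06-2X/6-31G(d)//B3LYP-D3(BJ)/def2-SVP gives a barrier, counted from the separated molecules, that is 1.6 kcal/mol higher, in electronic energy in the gas phase.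

Then comes M06-2X/6-311+G(d,p). On the same geometries we arrive at a barrier that comes to 10.6 kcal/mol in electronic energy above the separated molecules at M06-2X/6-311+G(d,p)//B3LYP-D3(BJ)/def2-SVP in the gas phase. We add a reaction energy that comes to -38.1 kcal/mol in electronic energy between the separate, relaxed molecules of the two sides at M06-2X/6-311+G(d,p)//B3LYP-D3(BJ)/def2-SVP in the gas phase. With B3LYP-D3(BJ)/def2-SVP as the reference, M06-2X/6-311+G(d,p)//B3LYP-D3(BJ)/def2-SVP gives a barrier, counted from the separated molecules, that is 4.1 kcal/mol higher, in electronic energy in the gas phase.

One level remains, ωB97X-D/def2-SVP. For the saddle point we note a barrier that comes to 8.9 kcal/mol in electronic energy above the separated molecules at ωB97X-D/def2-SVP//B3LYP-D3(BJ)/def2-SVP in the gas phase. For the two sides we note a reaction energy that comes to -41.2 kcal/mol in electronic energy between the separate, relaxed molecules of the two sides at ωB97X-D/def2-SVP//B3LYP-D3(BJ)/def2-SVP in the gas phase. With B3LYP-D3(BJ)/def2-SVP as the reference, ωB97X-D/def2-SVP//B3LYP-D3(BJ)/def2-SVP gives a barrier, counted from the separated molecules, that is 2.4 kcal/mol higher, in electronic energy in the gas phase.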